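`N#C[C@@H:5]1[C:3](=O)[CH:4]=[C:7]1c1ccc([N+](=O)[O-])cc1`

A cyano group stands on C5 and a para-nitrophenyl group on C7 in the step as drawn: `N#C[C@@H:5]1[C:3](=O)[CH:4]=[C:7]1c1ccc([N+](=O)[O-])cc1>>N#C/[CH:5]=[C:7](\c1ccc([N+](=O)[O-])cc1)[CH:4]=[C:3]=O`. As drawn, from left to right, this step is an electrocyclic ring opening of a cyclobutenone to a vinylketene. The reactant is a four-membered ring of carbons, with C3, C4, C7 and C5 in that sequence around it. C3 is the carbonyl carbon, with its oxygen outside the ring, and its two ring neighbours are C4 and C5. C4 bears one hydrogen and is joined to C7 by the double bond of the ring. C7 bears no hydrogen, and its three partners are C4, C5 and a carbon of the para-nitrophenyl group. C5 bears one hydrogen and the cyano group, and it is the stereocentre of the reactant. The bond that breaks is C3-C5, between the carbonyl carbon and the carbon with the cyano group. C3-C4 rises to a double bond. C7-C5 rises to a double bond, and C4-C7 drops to a single bond. The product is an open chain that runs from C5 through C7 and C4 to C3. Its C3 end is the ketene carbon, doubly bonded to both C4 and the oxygen. C5 is an alkene carbon in this structure, and the drawing places the cyano group cis to the para-nitrophenyl group across C7-C5. The structures are the gas-phase ones throughout, and a solvent model is laid on them in single-point calculations; one level serves throughout, B3LYP-D3(BJ)/def2-SVP, and the energies are electronic; a barrier is counted from the reactant at its lowest located minimum. For this step the calculation gives a barrier of 17.7 kcal/mol in the gas phase and of 18.3 kcal/mol in a conductor-like polarizable continuum model of toluene; that makes a shift of +0.6 kcal/mol. With 919 steps of this class counted, the shift of the barrier has +0.8 kcal/mol as its median and +0.3 kcal/mol to +1.1 kcal/mol as the span of eight in ten; this step belongs to those counted and lies within that span. Turning to a further step of this class, the estimate of the barrier in the conductor-like model of toluene is the value in the gas phase plus 0.8 kcal/mol; that estimate has a margin of 0.5 kcal/mol (so far does the span reach from its median); the margin tells how well the one medium's barrier can stand in for the other's, nothing on the continuum model's accuracy; more than half of the median shift is margin here (0.5 kcal/mol of 0.8 kcal/mol): the direction carries to a further step, the size much less so. Worked through for this step, 17.7 kcal/mol plus 0.8 kcal/mol equals 18.5 kcal/mol, and the calculation in the conductor-like model of toluene has 18.3 kcal/mol, a distance of 0.2 kcal/mol, inside the margin; without the 0.8 kcal/mol of the rule the gap is 0.6 kcal/mol.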